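Notes to self on a hydrogen shift. At the reactant end of the path the molecule is the left side of this reaction, labels on the atoms that react: `[H]/N=C(\C(C)=O)[CH-:9]/[N+](C)=[CH:5]\[CH3:4]>>[H]/N=C(\C(C)=O)[CH2:9]N(C)[CH:5]=[CH2:4]`.

Read the left side slowly. C9 carries the formal negative charge and one hydrogen, and it is joined to the imine carbon, which also bears the acetyl group. C9 is also joined to the nitrogen, which carries the formal positive charge and a methyl group and is doubly bonded to C5. C5 holds one hydrogen and C4. C4 is a methyl carbon, and one of its three hydrogens is named H4. So C4 and C9 are linked through C5 and the nitrogen, and H4 starts on the carbon at one end of that chain.

Now the right side. The former H4 sits on C9, which is a methylene carbon between the imine carbon and the nitrogen. The nitrogen is neutral, C5 and C4 are joined by a double bond, and C4 is a methylene end. Both formal charges are gone. The bonds that change: C9-H4 forms, C4-H4 breaks, C5-C4 rises to a double bond, and the bond between the nitrogen and C5 drops to a single bond.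

What is open? Where on the path does the transition state lie? How high is it? Do C4-H4 and C9-H4 change together, or one after the other?

To follow this I need two lengths and two bond orders at each stop, all around H4. Bond orders are Wiberg bond orders in the IAO basis and charges are IAO charges. The level is B3LYP-D3(BJ)/def2-SVP in the gas phase and the energies are given in electronic energy, unless something else is named; a barrier is counted from the minimum at the reactant end of the path.

Look at where H4 stands between its two carbons: 4% into the stretch of the path in which the bonds change, the electronic energy at B3LYP-D3(BJ)/def2-SVP in the gas phase stands at 11.3 kcal/mol above the minimum at the reactant end of the path; C9-H4 is 2.15 Å long (bond order 0.06), C4-H4 is 1.12 Å long (0.88).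

Now the top of the climb. Where is it? The transition state comes at 46% of the stretch of the path in which the bonds change, and judged by how far the bond changes have come, the transition state is central. And how high? The calculation gives a 24.1 kcal/mol barrier in electronic energy above the minimum at the reactant end of the path at B3LYP-D3(BJ)/def2-SVP in the gas phase. Beside it the calculation has a 23.5 kcal/mol barrier in electronic energy above the minimum at the reactant end of the path at ωB97M-V/def2-TZVP//B3LYP-D3(BJ)/def2-SVP in the gas phase.

Next, the two bonds around H4, taken as a pair. Does one of them move on its own? Along the path C4-H4 and C9-H4 change together. C9-H4 reaches half of its change at 51% of the stretch of the path in which the bonds change, and C4-H4 reaches half of its change at 48% of that stretch. At the transition state, C4-H4 and C9-H4 are about equally far along. And the shape of the path as a whole? The path has a single stage.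

Beyond the transition state, look at the pair around H4 again: 75% into the stretch of the path in which the bonds change, the electronic energy at B3LYP-D3(BJ)/def2-SVP in the gas phase stands at 6.6 kcal/mol above the minimum at the reactant end of the path; C9-H4 is 1.14 Å long (bond order 0.80), C4-H4 is 1.83 Å long (0.10). At 75% of that stretch the path is not yet at its end: the energy there lies 25.5 kcal/mol above the minimum at the product end of the path. The calculation arrives at a reaction energy in electronic energy between the minima at the two ends of the path at B3LYP-D3(BJ)/def2-SVP in the gas phase that comes to -18.9 kcal/mol.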